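`C[O:4][C:5](C)(C)[CH:6](O)[N:1]=O`

I start with the bonds. O4-N1 forms. C6-N1 breaks. C5-O4 breaks. C5-C6 rises to a double bond. That is the whole change, and I write it out as `C[O:4][C:5](C)(C)[CH:6](O)[N:1]=O>>C[C:5](C)=[CH:6]O.C[O:4][N:1]=O`.

Now the starting molecule, `C[O:4][C:5](C)(C)[CH:6](O)[N:1]=O`. O4 carries a methyl group and is bonded to C5. C5 also carries two methyl groups and is bonded to C6. C6 carries a hydroxyl group, a hydrogen and the nitroso nitrogen N1. O4 and N1 are therefore on neighbouring carbons. The methoxy oxygen has to let go of its carbon and take hold of the nitrogen, while the nitrogen lets go of the other carbon.

What comes out? One fragment is `C[C:5](C)=[CH:6]O`, with the hydroxyl group still on C6. The other is `C[O:4][N:1]=O`, where the methyl group, O4, N1 and the nitroso oxygen make a chain. One molecule has become two.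

What does the saddle point look like? The reacting atoms are O4, C5, C6 and N1. At the saddle point they form a ring of four atoms.

The saddle point and the minima on both sides of it were optimised at B3LYP-D3(BJ)/def2-SVP. The remaining levels are single points on those structures.

My questions are these. How high is the barrier at the level of the geometries? What does each remaining level give for it? How high is the product end of the path above the reactant end? By how much does each level differ from the level of the geometries?

One convention before any energy: unless something else is named, an energy here is an electronic energy at B3LYP-D3(BJ)/def2-SVP in the gas phase, and a barrier is counted from the minimum at the reactant end of the path.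

The barriers come side by side: keeping the structures of the saddle point and of the minima on both sides as B3LYP-D3(BJ)/def2-SVP gave them, the barrier in electronic energy above the minimum at the reactant end of the path in the gas phase is 45.7 kcal/mol at B3LYP-D3(BJ)/def2-SVP, 45.9 kcal/mol at B3LYP/def2-SVP, 62.5 kcal/mol at M06-2X/def2-TZVP and 58.3 kcal/mol at ωB97M-V/def2-TZVP.

Now the reaction energies. The level of the geometries yields a reaction energy in electronic energy between the minima at the two ends of the path at B3LYP-D3(BJ)/def2-SVP in the gas phase that comes to 16.6 kcal/mol. I then find a reaction energy in electronic energy between the minima at the two ends of the path at B3LYP/def2-SVP//B3LYP-D3(BJ)/def2-SVP in the gas phase that comes to 14.5 kcal/mol. Then there is a reaction energy in electronic energy between the minima at the two ends of the path at M06-2X/def2-TZVP//B3LYP-D3(BJ)/def2-SVP in the gas phase that comes to 21.0 kcal/mol. To close the set, I note a reaction energy in electronic energy between the minima at the two ends of the path at ωB97M-V/def2-TZVP//B3LYP-D3(BJ)/def2-SVP in the gas phase that comes to 19.1 kcal/mol.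

Now the shifts of the barrier, in the same order of levels. Set against B3LYP-D3(BJ)/def2-SVP, B3LYP/def2-SVP//B3LYP-D3(BJ)/def2-SVP moves the barrier, counted from the minimum at the reactant end of the path, by 0.3 kcal/mol, which counts as about the same, both in electronic energy in the gas phase. Set against B3LYP-D3(BJ)/def2-SVP, M06-2X/def2-TZVP//B3LYP-D3(BJ)/def2-SVP raises the barrier, counted from the minimum at the reactant end of the path, by 16.8 kcal/mol, both in electronic energy in the gas phase. Set against B3LYP-D3(BJ)/def2-SVP, ωB97M-V/def2-TZVP//B3LYP-D3(BJ)/def2-SVP raises the barrier, counted from the minimum at the reactant end of the path, by 12.6 kcal/mol, both in electronic energy in the gas phase.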